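Look at which groups sit on the reacting atoms: `[CH3:8][OH:4].COCC[CH:5]=[O:7]>>[CH2:8]=[O:4].COCC[CH2:5][OH:7]`. On the left, C8 carries three hydrogens, H8 among them, and O4, which carries H4. C5 is the aldehyde carbon: it has one hydrogen, a double bond to O7, and a two-carbon chain ending in a methoxy group.

What must change? H8-C8 breaks and H8-C5 forms. O4-H4 breaks and H4-O7 forms. Two bonds form and two break, while C8-O4 rises to a double bond and C5-O7 drops to a single bond.

As drawn, from left to right, this step is an uncatalysed transfer of two hydrogens from an alcohol to a carbonyl group.

What would you expect from the drawing alone? The forecaster reasoned that two bonds to hydrogen would be partly broken while two formed. It expected charge separation to build up in the ring at the saddle point. It reasoned that no metal was there to organize the pair. It judged the methoxy group on the aldehyde's chain to be remote from C5. It thought the aldehyde carbon might help a little. The forecaster expected a demanding step.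

And the energy of the two sides? The forecaster reasoned that formaldehyde had no alkyl group to feed its carbon-oxygen double bond. It thought the aldehyde on the left enjoyed that help. It concluded that the pair should run uphill in this direction.

Now the barrier. Unless something else is named, barriers are counted from the separated molecules and given in electronic energy, in the gas phase, at ωB97M-V/def2-TZVP//B3LYP-D3(BJ)/def2-SVP. The calculation finds a barrier of 31.2 kcal/mol above the separated molecules, in electronic energy at ωB97M-V/def2-TZVP//B3LYP-D3(BJ)/def2-SVP in the gas phase. For this climb, the blind forecast of 42.0 kcal/mol for the barrier in electronic energy above the separated molecules at ωB97M-V/def2-TZVP//B3LYP-D3(BJ)/def2-SVP in the gas phase lies 10.8 kcal/mol over the calculated value.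

Now change the kind of energy. Add the zero-point term and you have a barrier of 29.3 kcal/mol above the separated molecules, in electronic energy with zero-point energy at ωB97M-V/def2-TZVP//B3LYP-D3(BJ)/def2-SVP in the gas phase.

The enthalpy of activation is the difference in enthalpy between the saddle point and the separated molecules. Here you get a barrier of 28.0 kcal/mol above the separated molecules, in enthalpy at ωB97M-V/def2-TZVP//B3LYP-D3(BJ)/def2-SVP in the gas phase.

Move on to free energy, and the saddle point stands at a barrier of 41.1 kcal/mol above the separated molecules, in free energy (harmonic, 1 atm) at ωB97M-V/def2-TZVP//B3LYP-D3(BJ)/def2-SVP in the gas phase. Treat the low modes differently and you read a barrier of 41.6 kcal/mol above the separated molecules, in free energy (low modes after Grimme, 1 atm) at ωB97M-V/def2-TZVP//B3LYP-D3(BJ)/def2-SVP in the gas phase. Change the standard state and the harmonic figure becomes a barrier of 39.2 kcal/mol above the separated molecules, in free energy (harmonic, 1 M) at ωB97M-V/def2-TZVP//B3LYP-D3(BJ)/def2-SVP in the gas phase. With both changes you arrive at a barrier of 39.7 kcal/mol above the separated molecules, in free energy (low modes after Grimme, 1 M) at ωB97M-V/def2-TZVP//B3LYP-D3(BJ)/def2-SVP in the gas phase.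

What about the method? Keeping the structures of the saddle point and of the minima on both sides as B3LYP-D3(BJ)/def2-SVP gave them, the barrier in electronic energy above the separated molecules in the gas phase is 21.9 kcal/mol at B3LYP-D3(BJ)/def2-SVP, 30.4 kcal/mol at B3LYP/6-31G(d), 27.2 kcal/mol at B3LYP-D3(BJ)/def2-TZVP, 19.9 kcal/mol at PBE0-D3(BJ)/def2-SVP and 31.2 kcal/mol at ωB97M-V/def2-TZVP. Take the shifts one at a time: going from B3LYP-D3(BJ)/def2-SVP to B3LYP/6-31G(d)//B3LYP-D3(BJ)/def2-SVP, in electronic energy in the gas phase, raises the barrier, counted from the separated molecules, by 8.5 kcal/mol. Next, going from B3LYP-D3(BJ)/def2-SVP to B3LYP-D3(BJ)/def2-TZVP//B3LYP-D3(BJ)/def2-SVP, in electronic energy in the gas phase, raises the barrier, counted from the separated molecules, by 5.3 kcal/mol. Then, going from B3LYP-D3(BJ)/def2-SVP to PBE0-D3(BJ)/def2-SVP//B3LYP-D3(BJ)/def2-SVP, in electronic energy in the gas phase, lowers the barrier, counted from the separated molecules, by 2.0 kcal/mol.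

And the surrounding medium? Going from the gas phase to a conductor-like polarizable continuum model of acetonitrile at B3LYP-D3(BJ)/def2-SVP, in electronic energy, raises the barrier, counted from the separated molecules, by 1.8 kcal/mol. Then, going from the gas phase to the SMD (solvation model based on density) continuum model of acetonitrile at B3LYP-D3(BJ)/def2-SVP, in electronic energy, moves the barrier, counted from the separated molecules, by 0.7 kcal/mol: the two values count as about the same. Turn to toluene: going from the gas phase to a conductor-like polarizable continuum model of toluene at B3LYP-D3(BJ)/def2-SVP, in electronic energy, raises the barrier, counted from the separated molecules, by 1.1 kcal/mol. Finally, going from the gas phase to the SMD (solvation model based on density) continuum model of toluene at B3LYP-D3(BJ)/def2-SVP, in electronic energy, moves the barrier, counted from the separated molecules, by 0.3 kcal/mol: the two values count as about the same.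

Where does the step lead? The path ends at a reaction energy of 7.9 kcal/mol between the minima at the two ends of the path, in electronic energy at ωB97M-V/def2-TZVP//B3LYP-D3(BJ)/def2-SVP in the gas phase. The geometry's own method gives a reaction energy of 9.3 kcal/mol between the minima at the two ends of the path, in electronic energy at B3LYP-D3(BJ)/def2-SVP in the gas phase. The calculation also has a reaction energy of 3.1 kcal/mol between the separate, relaxed molecules of the two sides, in electronic energy at ωB97M-V/def2-TZVP//B3LYP-D3(BJ)/def2-SVP in the gas phase. The blind forecast of 6.0 kcal/mol for the reaction energy in electronic energy between the separate, relaxed molecules of the two sides at ωB97M-V/def2-TZVP//B3LYP-D3(BJ)/def2-SVP in the gas phase lies 2.9 kcal/mol over the calculated value.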